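In the reactant `CC[N:3](/[CH:5]=[N:9]/c1ccccc1)[C:1](C)=O`, N3 carries an ethyl group and an acetyl group, whose carbonyl carbon is C1. N3 is also joined to C5, a carbon with one hydrogen, and C5 is double-bonded to N9, which bears a phenyl group. In the product `CC/[N:3]=[CH:5]/[N:9](c1ccccc1)[C:1](C)=O`, the acetyl group stands on N9 beside the phenyl group, while N3 keeps its ethyl group and is double-bonded to C5.

As drawn, from left to right, this step is a 1,3-shift of an acyl group between the two nitrogens of an amidine.

Reading the two drawings against each other, C1-N9 forms and C1-N3 breaks. N3-C5 rises to a double bond, and C5-N9 drops to a single bond.

Two questions remain open. How high is the saddle point that connects these two structures? How far does that number differ from one level of theory to another for this one saddle point?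

The saddle point and the minima on both sides were optimised at B3LYP-D3(BJ)/def2-SVP, and the two other levels are single points on those geometries. Energies are given in electronic energy at B3LYP-D3(BJ)/def2-SVP in the gas phase and a barrier is counted from the reactant at its lowest located minimum, unless something else is named.

Consider the shifts in the barrier. With the basis set changed alone, from B3LYP-D3(BJ)/def2-SVP to B3LYP-D3(BJ)/6-31G(d)//B3LYP-D3(BJ)/def2-SVP the barrier, counted from the reactant at its lowest located minimum, moves by 0.5 kcal/mol: the two values count as about the same; both barriers are in electronic energy in the gas phase. With functional and basis set both changed, from B3LYP-D3(BJ)/def2-SVP to ωB97X-D/6-311+G(d,p)//B3LYP-D3(BJ)/def2-SVP the barrier, counted from the reactant at its lowest located minimum, rises by 1.1 kcal/mol; both barriers are in electronic energy in the gas phase.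

As for the barriers themselves, one set of structures, the saddle point and the minima on both sides as optimised at B3LYP-D3(BJ)/def2-SVP, gives a barrier in electronic energy above the reactant at its lowest located minimum in the gas phase of 39.2 kcal/mol at B3LYP-D3(BJ)/def2-SVP, 39.7 kcal/mol at B3LYP-D3(BJ)/6-31G(d) and 40.3 kcal/mol at ωB97X-D/6-311+G(d,p).

Now the energy of the product relative to the reactant, which is a separate question from the height of the saddle point. For this step, the calculation gives a reaction energy of 5.7 kcal/mol at B3LYP-D3(BJ)/def2-SVP in the gas phase, in electronic energy, between the reactant and the product, each at its lowest located minimum. The single point with the changed basis set yields a reaction energy of 5.3 kcal/mol at B3LYP-D3(BJ)/6-31G(d)//B3LYP-D3(BJ)/def2-SVP in the gas phase, in electronic energy, between the reactant and the product, each at its lowest located minimum. The remaining single point yields a reaction energy of 4.6 kcal/mol at ωB97X-D/6-311+G(d,p)//B3LYP-D3(BJ)/def2-SVP in the gas phase, in electronic energy, between the reactant and the product, each at its lowest located minimum.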